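`COc1cccc(/[N:6]=[CH:8]/[CH:1]=[CH:3]\[CH3:7])c1`

The bonds to be made and broken, H7-N6 and H7-C7, belong to this step: `COc1cccc(/[N:6]=[CH:8]/[CH:1]=[CH:3]\[CH3:7])c1>>COc1cccc([NH:6]/[CH:8]=[CH:1]\[CH:3]=[CH2:7])c1`. H7-N6 forms and H7-C7 breaks. What else has to be read off the drawing? Follow the chain from C7 through C3 and C1 and C8 to N6. On the left of the arrow its double bonds stand at C3-C1 and C8-N6; on the right they stand at C7-C3 and C1-C8. Along that chain, C7-C3 rises to a double bond, C1-C8 rises to a double bond, C3-C1 drops to a single bond and C8-N6 drops to a single bond. The ring with its methoxy group stands on N6 on both sides.

As drawn, from left to right, this step is a [1,5] sigmatropic shift of hydrogen from a methyl group, cis to the imine carbon and facing the lone pair of nitrogen, to the nitrogen of a 1-azadiene, giving a dienamine.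

A barrier for this saddle point is a barrier at some level, and the sceptic's first demand is to hear which. The saddle point and the minima on both sides were optimised at B3LYP-D3(BJ)/def2-SVP in gas phase; every other level is a single point on those structures. What, then, has to be known? How high is the saddle point above the reactant? How many kcal/mol of that answer hang on the level chosen? And how do the two ends of the step stand against each other at each level? Unless the sentence names something else, read every energy as electronic energy at B3LYP-D3(BJ)/def2-SVP in the gas phase and every barrier as measured from the reactant at its lowest located minimum.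

Start with a change of basis set alone: in electronic energy in the gas phase, the change from B3LYP-D3(BJ)/def2-SVP to B3LYP-D3(BJ)/6-31G(d)//B3LYP-D3(BJ)/def2-SVP raises the barrier, counted from the reactant at its lowest located minimum, by 4.3 kcal/mol. Next comes a new functional and a new basis set at once: in electronic energy in the gas phase, the change from B3LYP-D3(BJ)/def2-SVP to M06-2X/6-311+G(d,p)//B3LYP-D3(BJ)/def2-SVP raises the barrier, counted from the reactant at its lowest located minimum, by 3.6 kcal/mol. Another functional with another basis set again gives a further test: in electronic energy in the gas phase, the change from B3LYP-D3(BJ)/def2-SVP to ωB97M-V/def2-TZVP//B3LYP-D3(BJ)/def2-SVP raises the barrier, counted from the reactant at its lowest located minimum, by 4.3 kcal/mol. Now keep the basis set of the geometry's level and exchange the functional: in electronic energy in the gas phase, the change from B3LYP-D3(BJ)/def2-SVP to ωB97X-D/def2-SVP//B3LYP-D3(BJ)/def2-SVP raises the barrier, counted from the reactant at its lowest located minimum, by 1.2 kcal/mol.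

With the shifts told, what are the barriers themselves? Level after level on the same structures (the saddle point and the minima on both sides, from B3LYP-D3(BJ)/def2-SVP), the barrier in electronic energy above the reactant at its lowest located minimum in the gas phase reads 26.4 kcal/mol at B3LYP-D3(BJ)/def2-SVP, 30.7 kcal/mol at B3LYP-D3(BJ)/6-31G(d), 30.0 kcal/mol at M06-2X/6-311+G(d,p), 30.7 kcal/mol at ωB97M-V/def2-TZVP and 27.6 kcal/mol at ωB97X-D/def2-SVP.

That leaves the two ends of the step, and the same care applies to them. The reckoning opens with a 0.0 kcal/mol reaction energy in electronic energy between the reactant and the product, each at its lowest located minimum at B3LYP-D3(BJ)/def2-SVP in the gas phase. With the change of basis set comes a 5.6 kcal/mol reaction energy in electronic energy between the reactant and the product, each at its lowest located minimum at B3LYP-D3(BJ)/6-31G(d)//B3LYP-D3(BJ)/def2-SVP in the gas phase. The next single point assigns the step a 1.6 kcal/mol reaction energy in electronic energy between the reactant and the product, each at its lowest located minimum at M06-2X/6-311+G(d,p)//B3LYP-D3(BJ)/def2-SVP in the gas phase. Then the calculation gives a 2.3 kcal/mol reaction energy in electronic energy between the reactant and the product, each at its lowest located minimum at ωB97M-V/def2-TZVP//B3LYP-D3(BJ)/def2-SVP in the gas phase. The remaining single point gives a 0.2 kcal/mol reaction energy in electronic energy between the reactant and the product, each at its lowest located minimum at ωB97X-D/def2-SVP//B3LYP-D3(BJ)/def2-SVP in the gas phase.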